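How far along its path does the saddle point of this step lie, and where does that stand among steps of its kind: `C[C:4](/[CH:3]=[N:7]/c1ccc(-c2ncco2)cc1)=[N+:2]=[N-:5]>>C[c:4]1[cH:3][n:7](-c2ccc(-c3ncco3)cc2)[n:5][n:2]1`?

Take the bonds that have to be made and broken, by their labels. N7-N5 forms: the imine nitrogen N7 and the outer nitrogen of the diazo group, N5, stand apart on the left and are bonded on the right. That is the one new bond of the step, and as drawn no link between two atoms is lost. The other changes are changes of order in bonds already there. N7-C3 is the imine double bond on the left, and in the ring on the right, written with alternating bonds, it drops to a single bond. C3-C4 is a single bond on the left, and in that ring it rises to a double bond. C4-N2 is a double bond on the left, and in that ring it drops to a single bond. N2-N5 belongs to the diazo group on the left and to the ring on the right.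

The step drawn here, read from left to right, is a ring closure of an alpha-diazoimine to a 1,2,3-triazole.

Now read the left side atom by atom. C4 carries a methyl group and is bonded to C3 and to the diazo group, whose inner nitrogen N2 bears a formal positive charge, while N5 bears a formal negative charge. C3 carries one hydrogen and is double bonded to N7. N7 carries the aryl group: a benzene ring whose para position bears an oxazole ring, joined through the carbon that stands between the oxazole nitrogen and the oxazole oxygen. The chain N5, N2, C4, C3, N7 thus closes on itself, and its two ends are N5 and N7.

The product is a triazole, a five-membered ring of three nitrogens and two carbons, and it is drawn with formal charges nowhere. Around that ring the atoms run N7, N5, N2, C4, C3, and C3 is joined back to N7. The groups stay where they were: the methyl group on C4, the hydrogen on C3, the aryl group on N7. N5 and N2 carry no group at all on the right.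

How far a bond has come means the share that it has made of its change in Wiberg bond order between the path's two ends; energies are electronic, at B3LYP-D3(BJ)/def2-SVP, in the gas phase, counted from the minimum at the reactant end of the path. 6.7 kcal/mol up to the saddle point, -20.5 kcal/mol from end to end of the path. The saddle point in numbers: N7-N5 2.30 Å (bond order 0.29). There the forming bond has come 19% of its way; in its class, 54 steps computed alike, the median is 20% and eight of ten lie between 16% and 23%: this step lies inside that span. Up to a reaction energy of -22.4 kcal/mol, their median, these steps make up the more downhill half, with saddle points at a median of 19%; the other half at 21%: in this class the bonds have come less far at the saddle points of the more downhill steps; this step is of the less downhill half. From class to class: of the 87 classes computed alike, the third whose median reaction energies are the most downhill (-107.9 kcal/mol to -31.5 kcal/mol) has its classes' saddle points at a median of 27%, the middle third 39%, the third at the uphill end (-9.5 kcal/mol to +39.7 kcal/mol) 51%; this step's class, at -22.4 kcal/mol, is of the middle third; for related steps textbooks know this direction, the more downhill the earlier the saddle point, as the Hammond postulate. On a next step of this step's class allow for 4 points to either side of the class's median: eight of ten or more of its steps lie within that; less far the more downhill that next step is.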